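What has to happen to the bonds in `CC(C)Oc1cccc(-[n:9]2[n:5][n:3][c:2](C)[n:6]2)c1>>CC(C)Oc1cccc([N-:9][N+:6]#[C:2]C)c1.[N:3]#[N:5]`, and how far does its barrier depend on the kind of calculation?

Two bonds have to break, C2-N3 and N9-N5, and the drawn product shows no new bond between atoms that stand apart in the reactant. As drawn, from left to right, this step is a loss of dinitrogen from a 2,5-disubstituted tetrazole to a nitrile imine.

Start with the left side. The reactant is a single molecule built around a ring of five atoms, four nitrogens and one carbon, in the order N9, N5, N3, C2, N6 and back to N9. C2 is the lone ring carbon and carries a methyl group. N9 carries the aryl group, a benzene ring with an isopropoxy group meta to the point of attachment. That isopropoxy group is joined to the benzene ring through its oxygen, and its central carbon bears two methyl groups. N3, N5 and N6 carry nothing beyond their ring neighbours.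

Breaking C2-N3 and N9-N5 opens the ring at two places and cuts it into two fragments. One fragment is N3 and N5, joined to each other and to nothing else. The drawn product gives them a triple bond, N5-N3, and they leave as dinitrogen. The other fragment is the chain of N9, N6 and C2. In it C2-N6 is drawn as a triple bond, C2 bears the methyl group, N6 bears a positive formal charge, and N9, still holding the aryl group, bears a negative formal charge.

Geometries from B3LYP-D3(BJ)/def2-SVP; on them electronic energies in the gas phase, barriers from the minimum at the reactant end of the path. This step's barrier reads 39.5 kcal/mol at B3LYP-D3(BJ)/def2-SVP and 36.1 kcal/mol at B3LYP-D3(BJ)/def2-TZVP, a move by -3.4 kcal/mol. In its class, 40 steps computed alike, the same change comes to -3.4 kcal/mol in the median and to between -3.6 kcal/mol and -3.3 kcal/mol in eight of ten: this step lies inside that span. For a next step of this class computed alike: add the class's median to the barrier at B3LYP-D3(BJ)/def2-SVP and allow for 0.2 kcal/mol: so near the sum came to the barrier at B3LYP-D3(BJ)/def2-TZVP in eight of ten or more of these steps. Tried on this step: 36.1 kcal/mol expected, 36.1 kcal/mol found at B3LYP-D3(BJ)/def2-TZVP: off by 0.0 kcal/mol, inside the allowance.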